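On seeing `C[CH:8]=[O:2]` and `[CH2:5]=[C:6](C)C` drawn beside the oxetane `C[CH:8]1[O:2][CH2:5][C:6]1(C)C`, the forecaster thought of a four-centre ring closure that should be hard to carry out evenly. The forecaster reasoned that no comfortable geometry would keep the two new bonds in phase, and it reasoned that the saddle point should therefore be uneven and polarised. The forecaster argued that the two methyl groups on C6 would stabilise positive charge there. It reasoned that O2 would attack the unsubstituted C5, and that C8 would become the negative partner of C6. From this the forecaster expected the carbon-oxygen contact to be the closer one at the saddle point and the carbon-carbon contact to remain long. The forecaster judged that giving up two pi bonds for a four-membered ring with no catalyst would be costly, and it expected a high barrier. The forecaster held that one advanced bond and one retarded bond should average to a central transition state.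

What has to be known before any of this can be weighed? To begin with, what the drawings themselves fix. The labelled reaction is `C[CH:8]=[O:2].C[C:6](C)=[CH2:5]>>C[CH:8]1[O:2][CH2:5][C:6]1(C)C`. C6-C8 forms and C5-O2 forms, and the four reacting atoms make a ring of four at the saddle point. C6-C5 drops to a single bond, and C8-O2 drops to a single bond.

How close are the partners at the saddle point? The calculation gives C6-C8 at 1.96 Å and C5-O2 at 2.05 Å at the transition state.

How much bonding do these distances carry? A convention is needed here: bond orders are Wiberg bond orders in the IAO basis and charges are IAO charges, at B3LYP-D3(BJ)/def2-SVP on the data set's geometries. The calculation finds C6-C8 with a bond order of 0.45 at the transition state and C5-O2 with a bond order of 0.36. The two former double bonds appear as C6-C5 with a bond order of 1.25 and C8-O2 with a bond order of 1.26. As shares of the whole change: C6-C8 stands at 47% of its change in bond order, and C5-O2 stands at 37% of its change in bond order. On the average of the two: the two forming bonds have made 42% of their change in bond order on average.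

Where does the charge sit? On the alkene carbons the calculation puts C6 with a charge of -0.07 e and C5 with a charge of -0.03 e. On the carbonyl atoms it puts O2 with a charge of -0.58 e and C8 with a charge of 0.26 e. The forecaster's guess that C8 would become the negative partner of a positive C6 does not hold.

How high is the saddle point? That question needs a convention for energies: unless something else is named, an energy here is an electronic energy at B3LYP-D3/TZVP in the gas phase, and a barrier is counted from the separate reactants, each as the data set optimised it on its own. The energies are the RGD1 data set's own, at B3LYP-D3/TZVP; the set assigned the saddle point to this reaction with a trained classifier and reports no path followed from it at a DFT level; bond orders and charges are ours, at B3LYP-D3(BJ)/def2-SVP on the data set's geometries. The calculation gives a 61.0 kcal/mol barrier in electronic energy at B3LYP-D3/TZVP in the gas phase (above the separate reactants, each as the data set optimised it on its own). What separates the two sides? The calculation gives a reaction energy of 1.0 kcal/mol in electronic energy at B3LYP-D3/TZVP in the gas phase (between the molecules of the two sides, each as the data set optimised it on its own). For the ring opening it gives a reverse barrier of 59.9 kcal/mol in electronic energy at B3LYP-D3/TZVP in the gas phase (above the product as the data set optimised it on its own).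

Now the guesses, one at a time. On the carbon-carbon contact: the blind forecast of 2.45 Å for C6-C8 at the transition state came out 0.49 Å too long. On the carbon-oxygen contact: the forecast of 2.00 Å for C5-O2 came out 0.05 Å too short, which counts as a hit. On the place of the saddle point between the two sides: the blind forecast that the transition state would be central holds: the transition state is central. On the height: the blind forecast of 38.0 kcal/mol for the barrier in electronic energy at B3LYP-D3/TZVP in the gas phase (above the separate reactants, each as the data set optimised it on its own) came out 23.0 kcal/mol too low.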